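What changes, bond by bond, in this step: `c1coc([C:3](/[CH:1]=[CH:2]\[CH:10]=[CH2:4])=[CH:9]/[CH:5]=[CH2:11])c1>>c1coc([C:3]2=[CH:1]/[CH:2]=[CH:10]\[CH2:4][CH2:11]/[CH:5]=[CH:9]\2)c1`?

One bond has to form: C4-C11 closes between the two methylene ends of the chain. No bond breaks outright. The double bonds have to move as well: C4-C10, C2-C1, C3-C9 and C5-C11 each drop to a single bond, while C10-C2, C1-C3 and C9-C5 each rise to a double bond. The furan ring stays on C3, a carbon inside the chain. The product holds an eight-membered carbon ring.

The step drawn here, read from left to right, is an 8 pi electrocyclic ring closure of an octatetraene. The barrier is counted from the lowest conformer of the tetraene; the reactant end of the computed path is a coiled form of the chain that lies above that conformer, so a height counted from that end is smaller and is not the barrier of the reaction.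

Three questions are open now. How close do the two chain ends stand at the transition state, does the shift of the double bonds keep pace with the new bond, and how high is the climb?

Take the distance. The optimised saddle point has C4-C11 measuring 2.33 Å at the transition state. The finished bond has C4-C11 measuring 1.53 Å at the product end of the path.

For the bonding itself, charges are IAO charges and bond orders are Wiberg bond orders in the IAO basis, at B3LYP-D3(BJ)/def2-SVP. How far has the new bond come at the saddle point? C4-C11 has made 30% of its change in bond order at the transition state, with a bond order of 0.31 for C4-C11. What about the chain between the two ends? The three bonds that end up double carry a bond order of 1.33 for C10-C2, a bond order of 1.27 for C1-C3 and a bond order of 1.36 for C9-C5. Of the bonds that end up single, the two at the chain ends carry a bond order of 1.55 for C4-C10 and a bond order of 1.53 for C5-C11. The inner two carry a bond order of 1.53 for C2-C1 and a bond order of 1.42 for C3-C9.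

Does either end collect charge as the two meet? For one end the calculation places -0.26 e on C4 at the reactant end of the path and -0.24 e on C4 at the transition state. For the other end it places -0.28 e on C11 at the reactant end of the path and -0.25 e on C11 at the transition state.

Where between reactant and product does this point lie? This is an early transition state.

Now the height of the climb. What follows is electronic energy at ωB97X-D/def2-SVP on geometries from B3LYP-D3(BJ)/def2-SVP in the gas phase, with each barrier counted from the reactant at its lowest located minimum, wherever nothing else is named. One set of structures, the saddle point and the minima on both sides as optimised at B3LYP-D3(BJ)/def2-SVP, gives a barrier in electronic energy above the reactant at its lowest located minimum in the gas phase of 13.2 kcal/mol at B3LYP-D3(BJ)/def2-SVP, 12.8 kcal/mol at B3LYP-D3(BJ)/6-31G(d), 13.5 kcal/mol at PBE0-D3(BJ)/def2-TZVP, 17.7 kcal/mol at ωB97X-D/def2-TZVP and 16.1 kcal/mol at ωB97X-D/def2-SVP.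

What does a continuum medium around the molecule do to that figure? At B3LYP-D3(BJ)/def2-SVP, in electronic energy, the SMD (solvation model based on density) continuum model of acetonitrile in place of the gas phase moves the barrier, counted from the reactant at its lowest located minimum, by 0.5 kcal/mol: the two values count as about the same.

And where does the step end? The closed ring comes with a -19.1 kcal/mol reaction energy at ωB97X-D/def2-SVP//B3LYP-D3(BJ)/def2-SVP in the gas phase, in electronic energy, between the reactant and the product, each at its lowest located minimum.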